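The ring of atoms in which the bonds change has five members at the saddle point, and all five can be picked out of the reaction as drawn: `COC(=O)C[N+:8](=[CH2:2])[O-:3].C/[CH:1]=[CH:9]/C=O>>COC(=O)C[N:8]1[CH2:2][C@H:1](C)[C@@H:9](C=O)[O:3]1`. As drawn, from left to right, this step is a 1,3-dipolar cycloaddition of a nitrone to an alkene.

I read a scheme like this one partner at a time. The nitrone is `COC(=O)C[N+:8](=[CH2:2])[O-:3]`. Its reacting part is a row of three atoms: C2, N8 and O3. C2 is a bare methylene end, double-bonded to N8 and carrying two hydrogens. N8 carries the formal plus charge. O3 carries the formal minus charge and is bonded to N8 alone. The remaining substituent on N8 is a methylene carbon, and that carbon holds a methyl ester, so the ester group stands one carbon away from N8.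

The alkene is `C/[CH:1]=[CH:9]/C=O`, an aldehyde drawn with its methyl and formyl groups trans across the double bond. Its reacting part is the pair C1 and C9. C1 bears the methyl group and one hydrogen. C9 bears the formyl group and one hydrogen, so the aldehyde carbon sits directly on a reacting atom.

Now put the two partners against each other. Two bonds form in the same step: C2-C1 and O3-C9. The methylene end of the nitrone thus meets the alkene carbon with the methyl group, and the oxygen meets the alkene carbon with the formyl group. C2-N8 drops to a single bond, and C1-C9 drops to a single bond. The formal charges on N8 and O3 are gone in the product, `COC(=O)C[N:8]1[CH2:2][C@H:1](C)[C@@H:9](C=O)[O:3]1`.

Walk round that product and the connections are easy to check: N8 to C2, C2 to C1, C1 to C9, C9 to O3, and O3 back to N8. C2 is now a ring methylene. C1 keeps its methyl group and C9 keeps its formyl group, and both carbons are drawn as stereocentres. N8 keeps its arm with the ester group. The shape of the saddle point on this path is endo, with the formyl group s-cis to the reacting C1-C9 double bond.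

Counted from the complex of the two partners, the energies are electronic, at B3LYP-D3(BJ)/def2-SVP in the gas phase; how far a bond has come is measured by the share made of its change in Wiberg bond order from end to end of the path. The step has a barrier of 9.8 kcal/mol and a reaction energy of -18.5 kcal/mol. The saddle point has C2-C1 at 1.99 Å (bond order 0.50) and O3-C9 at 2.36 Å (bond order 0.22). At the saddle point the two forming bonds have come 36% of their way on the mean; its class, 415 steps computed alike, has a median of 39%, with eight of ten from 30% to 42%: this step lies inside that span. These steps split at their median reaction energy, -20.9 kcal/mol: the more downhill half has its saddle points at a median of 37%, the other half at 41%: in this class the bonds have come less far at the saddle points of the more downhill steps; this step is of the less downhill half. Taken class by class, 87 classes computed alike: the classes' saddle points lie at a median of 27% in the third with the most downhill median reaction energies (-107.9 kcal/mol to -31.5 kcal/mol), 39% in the middle third, 51% in the third at the uphill end (-9.5 kcal/mol to +39.7 kcal/mol); this step's class, at -20.9 kcal/mol, belongs to the middle third; for related steps textbooks know this direction, the more downhill the earlier the saddle point, as the Hammond postulate. Within 9 points of the median of this step's class: there lie eight of ten or more of its steps, and so much a next step of the class has to allow for; less far the more downhill that next step is.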